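Molecule A, `C[n:1]1nc(C)[cH:6][c:8]1-[c:5]1[c:4]2c(c(n[cH:7]1)N)c(-c1ccc3scnc3c1)c[s:3]2`, contains a thiophene fused to a pyridine, and C5 of the pyridine ring is bonded to C8 of a pyrazole. An amino group stands on the pyridine ring, beside its ring nitrogen, and a benzothiazole is attached through its benzene ring to the thiophene ring. The neural network potential OrbMol v2 produced both energies and geometries. Of the four atoms beside the axis of molecule A, N1 bears a methyl group, C6 bears a hydrogen, C4 belongs to a fused ring and C7 bears a hydrogen. The pyrazole carries a further methyl group on the carbon bonded to C6, and S3 of the thiophene ring is bonded to C4.

Molecule B, `C(c1c(c2[c:16]([c:11]([cH:9]cc2)-[c:15]2[cH:12]ccc[c:14]2C)[n:13]n1)N)(=O)NCCC`, is a cinnoline whose benzene ring is bonded through C11 to C15 of a methylphenyl ring. The other ring of the cinnoline holds a pair of adjacent nitrogens, with an amino group and a propyl amide on neighbouring carbons. Of the four atoms beside the axis of molecule B, C16 belongs to a fused ring, C9 bears a hydrogen, C14 bears a methyl group and C12 bears a hydrogen. N13 is bonded to C16 at the ring fusion.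

Molecule C, `c1[c:20]([c:17]([cH:18]cc1OC)-[n:21]1[cH:22]cc2c(cc([n:24][c:19]21)C)-n1ccc(n1)-c1nccs1)C`, contains a pyrrole fused to a pyridine, and N21 of the pyrrole ring is bonded to C17 of a benzene ring. A methoxy group stands opposite C17 on that benzene ring. The pyridine ring bears a methyl group beside N24 and a pyrazole attached through nitrogen, and the pyrazole in turn bears a thiazole. Of the four atoms beside the axis of molecule C, C22 bears a hydrogen, C19 belongs to a fused ring, C18 bears a hydrogen and C20 bears a methyl group. N24 is bonded to C19 at the ring fusion. These molecules differ in more than the groups next to the axis. Among these molecules, a propyl amide appears on molecule B alone and a methoxy group on molecule C alone.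

The step, each time, is the passage of two joined aromatic rings through a common plane. The pair of rings on the axis changes each time: pyridine with pyrazole, benzene with benzene, pyrrole with benzene.

At the top of the barrier C4 of molecule A faces C6 and C7 faces N1. The twist about C5-C8 of molecule A goes from about 50° in the starting form to 0° at the top of the barrier and to about 55° in the final form. At the top of the barrier, where C4 of molecule A meets C6, S3···H6 is down to 2.42 Å.

Going through the plane brings C16 of molecule B past C12 and C9 past C14. At the top of the barrier the angle between the two ring planes of molecule B comes to 0°; it is about 65° in the starting form and about 65° in the final form. On the edge where C16 of molecule B faces C12, the closest contact at the top of the barrier is N13···H12 at 1.95 Å.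

In the flat form of molecule C C19 lines up with C18, and C22 with C20. At the top of the barrier the twist of one ring against the other of molecule C comes to 0°; it is about 70° in the starting form and about 70° in the final form. Where C19 of molecule C passes C18, N24···H18 closes to 2.04 Å at the top of the barrier.

How do the barriers of these molecules rank? Counting starts at the first minimum, in gas-phase electronic energy. The energy profiles give a barrier of 5.3 kcal/mol for molecule A and a barrier of 10.6 kcal/mol for molecule C, and the remaining profile gives a climb of 16.0 kcal/mol to the saddle point for molecule B. A single starting conformer stands behind each barrier. End minus start of molecule A comes to 0.0 kcal/mol, and the two count as level. Each molecule has a single located transition state here, and more may exist. End minus start of molecule B comes to 0.0 kcal/mol, and the two count as level. The potential stands in for ωB97M-V with def2-TZVPD. The end of molecule C lies at 0.0 kcal/mol against the start, which counts as level. Set side by side, the profiles give a single order. Ranked by rising barrier: molecule A, molecule C, molecule B.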